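Student: How high is the barrier of this step, and how much does the number depend on the level of theory?

Tutor: Let's start with the drawing: `[NH2+]=[C-:4][OH:8].O[C:9](=[O:5])[CH2:3][CH3:10]>>N[C:4](=[O:8])[CH2:3][C:9](O)([OH:5])[CH3:10]`. On the left, C4 bears a formal negative charge. It carries the hydroxyl group O8-H8 and a doubly bonded nitrogen with a formal positive charge. In the carboxylic acid, C9 is the carboxyl carbon, with a hydroxyl group and the doubly bonded O5 on it. Its neighbour C3 is a methylene group that carries the methyl carbon C10. On the right, C3 stands between the amide carbon C4 and C9, which now holds C10 and two hydroxyl groups, one of them made of O5 and H8.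

Three bonds form: C3-C4, C9-C10 and O5-H8. Two break: C3-C10 and O8-H8. C4-O8 rises to a double bond, and C9-O5 drops to a single bond, as does the bond from C4 to nitrogen. At the saddle point, the reacting atoms form a ring of seven atoms.

The saddle point and the minima on both sides were optimised at B3LYP-D3(BJ)/def2-SVP. The levels M06-2X/def2-TZVP and ωB97M-V/def2-TZVP are single points on those geometries. How high does the saddle point lie at each level, and how far apart are the numbers?

Barriers are counted from the separated molecules; unless something else is named they are given in electronic energy, in the gas phase, at B3LYP-D3(BJ)/def2-SVP. On those terms, the calculation arrives at a barrier of 55.5 kcal/mol in electronic energy above the separated molecules at B3LYP-D3(BJ)/def2-SVP in the gas phase. The first single point yields a barrier of 62.0 kcal/mol in electronic energy above the separated molecules at M06-2X/def2-TZVP//B3LYP-D3(BJ)/def2-SVP in the gas phase. The second single point comes to a barrier of 64.0 kcal/mol in electronic energy above the separated molecules at ωB97M-V/def2-TZVP//B3LYP-D3(BJ)/def2-SVP in the gas phase.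

Now for the shifts, taken in the same order. Set against B3LYP-D3(BJ)/def2-SVP, M06-2X/def2-TZVP//B3LYP-D3(BJ)/def2-SVP raises the barrier, counted from the separated molecules, by 6.4 kcal/mol, both in electronic energy in the gas phase. For the second single point, set against B3LYP-D3(BJ)/def2-SVP, ωB97M-V/def2-TZVP//B3LYP-D3(BJ)/def2-SVP raises the barrier, counted from the separated molecules, by 8.5 kcal/mol, both in electronic energy in the gas phase.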